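How high is the barrier of the step `C1C[N:3]2C[C@@H]([C@](C[C@H]2C1)(O)C#Cc1c2ccccc2ccc1)C.[CH3:9][Cl:4]>>C[C@H]1C[N@+:3]2([CH3:9])CCC[C@@H]2C[C@@]1(O)C#Cc1cccc2ccccc12.[Cl-:4]`, and what lengths do N3-C9 and C9-Cl4 have at the saddle point?

The forecaster thought that N3 would attack C9 from the back and that chloride would leave along a nearly straight line. It reasoned that two neutral partners would give a separated pair of charges. The forecaster argued that only the attraction between the ammonium centre and the departing chloride would stabilise that charge. It concluded that the transition state should be late, with substantial charge separation. The forecaster thought that a trialkyl nitrogen would be a better donor than ammonia or a simple primary amine, and that this would lower the barrier considerably. It reasoned that the bicyclic framework would tie back two substituents and leave the lone pair fairly exposed. The ring carbons and the neighbouring methyl-bearing centre should only mildly impede the approaching methyl group. The forecaster judged that the naphthyl alkyne could help only slightly by polarisation. It judged that the hydroxyl group could offer at most a small electrostatic benefit. The forecaster assumed that little entropy would be lost on reaching the transition state. The free energy barrier should then lie only a little above the electronic one. The forecaster reasoned that lateness would stretch C9-Cl4 strongly from its usual length. It expected N3-C9 to be well developed and clearly longer than in the product.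

In kind, the step is a substitution of halide by a tertiary amine.

The neural network potential OrbMol v2 produced the coordinates and energies. As for the energies, counting starts at the complex of both partners, in gas-phase free energy (298 K and 1 atm, low modes after Grimme), save where noted.

For this step the calculation arrives at a 27.4 kcal/mol barrier. The blind guess of 26.0 kcal/mol for the barrier lies 1.4 kcal/mol under the calculated value. One initial conformer lies behind the barrier.

Turning to the bonds, GFN2-xTB supplied the Wiberg bond orders and the charges. The computation finds N3-C9 with a bond order of 0.41 at the saddle and C9-Cl4 with a bond order of 0.51. The computed structure has an angle N3-C9-Cl4 of 177° at the saddle point.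

The computed lengths of the new bond are N3-C9 at 1.50 Å at the path's product end and N3-C9 at 1.95 Å at the transition state. The forecast of 1.95 Å for N3-C9 is exactly the calculated value.

For the bond that breaks, the computed lengths are C9-Cl4 at 1.79 Å at the start of the path and C9-Cl4 at 2.32 Å in the transition state. The guess of 2.40 Å for C9-Cl4 is 0.08 Å longer than the calculated value. The potential approximates ωB97M-V in def2-TZVPD.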